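The groups at the reacting atoms can be read straight off the drawing: `COC(=O)[N-:4][N+:8](C)=[CH2:2].CO[C:9](C)=[CH2:3]>>COC(=O)[N:4]1[N:8](C)[CH2:2][C@:9](C)(OC)[CH2:3]1`.

As drawn, from left to right, this step is a 1,3-dipolar cycloaddition of an azomethine imine to an alkene.

On the azomethine imine, N4 carries the negative formal charge and a methoxycarbonyl group. Next to it, N8 carries the positive formal charge and a methyl group, and is double-bonded to C2, an unsubstituted methylene carbon. The alkene has an unsubstituted methylene end, C3, and an inner carbon, C9, that holds both a methyl group and a methoxy group. The new bond C2-C9 links the two molecules at one end, and the new bond N4-C3 links them at the other. C2-N8 drops to a single bond, and C9-C3 drops to a single bond. The product is a saturated five-membered ring of N4, N8, C2, C9 and C3 with no formal charges left, and C9 is now a stereocentre bearing its methyl and methoxy groups between two ring methylene carbons.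

The geometries come from B3LYP-D3(BJ)/def2-SVP; the barriers, electronic energies in the gas phase, count from the separated molecules. The barrier of this step: 18.9 kcal/mol at B3LYP/def2-SVP; 9.7 kcal/mol at B3LYP-D3(BJ)/def2-SVP; the move, -9.2 kcal/mol. In its class, 97 steps computed alike, the same change comes to -9.5 kcal/mol in the median and to between -10.3 kcal/mol and -8.2 kcal/mol in eight of ten: this step lies inside that span. The barrier at B3LYP-D3(BJ)/def2-SVP of a next step computed alike is estimated by its barrier at B3LYP/def2-SVP with the class's median added, give or take 1.3 kcal/mol: the sum lay that near in eight of ten or more of the steps counted. Two distances for this step: 9.2 kcal/mol between its barriers at B3LYP/def2-SVP and at B3LYP-D3(BJ)/def2-SVP as they stand, 0.3 kcal/mol once the median is added (9.4 kcal/mol): the latter is within the allowance. This step is not among the 97 steps counted.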